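The question: which number is "the barrier" of the step `c1cncc([C@H:1]2[N:5]=[CH:3][CH2:4]2)c1>>c1cncc(/[CH:1]=[N:5]\[CH:3]=[CH2:4])c1`, given that one saddle point can be quoted in several ways?

The bond C4-C1 has to break, C4-C3 rises to a double bond, N5-C1 rises to a double bond, and C3-N5 drops to a single bond. The pyridine ring on C1 carries none of these changes. The reactant holds a four-membered ring, and the product is an open chain. The step drawn here, read from left to right, is a four-electron ring opening of a 1-azetine.

How high is the saddle point between these two structures? How far does that number move when the kind of energy changes, when the level changes, and when a solvent enters?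

A convention comes before any number: the level is ωB97M-V/def2-TZVP//B3LYP-D3(BJ)/def2-SVP in the gas phase and the energies are given in electronic energy, unless something else is named; a barrier is counted from the reactant at its lowest located minimum. The step then has a barrier of 39.7 kcal/mol in electronic energy above the reactant at its lowest located minimum at ωB97M-V/def2-TZVP//B3LYP-D3(BJ)/def2-SVP in the gas phase.

The kinds of energy come next. Zero-point energy is the vibrational energy that a molecule retains in its lowest vibrational state. Including that term gives a barrier of 37.8 kcal/mol in electronic energy with zero-point energy above the reactant at its lowest located minimum at ωB97M-V/def2-TZVP//B3LYP-D3(BJ)/def2-SVP in the gas phase. The thermal terms of enthalpy give a barrier of 37.8 kcal/mol in enthalpy above the reactant at its lowest located minimum at ωB97M-V/def2-TZVP//B3LYP-D3(BJ)/def2-SVP in the gas phase. Passing to free energy gives a barrier of 38.4 kcal/mol in free energy (harmonic, 1 atm) above the reactant at its lowest located minimum at ωB97M-V/def2-TZVP//B3LYP-D3(BJ)/def2-SVP in the gas phase. Another treatment of the low modes gives a barrier of 38.1 kcal/mol in free energy (low modes after Grimme, 1 atm) above the reactant at its lowest located minimum at ωB97M-V/def2-TZVP//B3LYP-D3(BJ)/def2-SVP in the gas phase. The standard state comes next, with a barrier of 38.4 kcal/mol in free energy (harmonic, 1 M) above the reactant at its lowest located minimum at ωB97M-V/def2-TZVP//B3LYP-D3(BJ)/def2-SVP in the gas phase and a barrier of 38.1 kcal/mol in free energy (low modes after Grimme, 1 M) above the reactant at its lowest located minimum at ωB97M-V/def2-TZVP//B3LYP-D3(BJ)/def2-SVP in the gas phase.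

These kinds can also be read as shifts on the level of the geometries. There, going from electronic energy to electronic energy with zero-point energy at B3LYP-D3(BJ)/def2-SVP in the gas phase lowers the barrier, counted from the reactant at its lowest located minimum, by 1.9 kcal/mol. Likewise, going from electronic energy to enthalpy at B3LYP-D3(BJ)/def2-SVP in the gas phase lowers the barrier, counted from the reactant at its lowest located minimum, by 1.9 kcal/mol. For the free energy, going from electronic energy to free energy (harmonic, 1 atm) at B3LYP-D3(BJ)/def2-SVP in the gas phase lowers the barrier, counted from the reactant at its lowest located minimum, by 1.3 kcal/mol. With the low modes treated after Grimme, going from electronic energy to free energy (low modes after Grimme, 1 atm) at B3LYP-D3(BJ)/def2-SVP in the gas phase lowers the barrier, counted from the reactant at its lowest located minimum, by 1.6 kcal/mol.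

Now the level. Keep the geometries and change only the method of the energy evaluation: what does the barrier become? In the calculation, with the saddle point and the minima on both sides kept as optimised at B3LYP-D3(BJ)/def2-SVP, the barrier in electronic energy above the reactant at its lowest located minimum in the gas phase comes to 35.0 kcal/mol at B3LYP-D3(BJ)/def2-SVP, 35.4 kcal/mol at B3LYP-D3(BJ)/6-31G(d), 39.4 kcal/mol at M06-2X/6-311+G(d,p), 41.5 kcal/mol at ωB97X-D/def2-SVP and 39.7 kcal/mol at ωB97M-V/def2-TZVP.

Each of these has its shift against the level of the geometries. One entry keeps the functional and swaps the basis set. Set against B3LYP-D3(BJ)/def2-SVP, B3LYP-D3(BJ)/6-31G(d)//B3LYP-D3(BJ)/def2-SVP moves the barrier, counted from the reactant at its lowest located minimum, by 0.4 kcal/mol, which counts as about the same, both in electronic energy in the gas phase. Another swaps both. Set against B3LYP-D3(BJ)/def2-SVP, M06-2X/6-311+G(d,p)//B3LYP-D3(BJ)/def2-SVP raises the barrier, counted from the reactant at its lowest located minimum, by 4.4 kcal/mol, both in electronic energy in the gas phase. A third swaps the functional and keeps the basis set. Set against B3LYP-D3(BJ)/def2-SVP, ωB97X-D/def2-SVP//B3LYP-D3(BJ)/def2-SVP raises the barrier, counted from the reactant at its lowest located minimum, by 6.5 kcal/mol, both in electronic energy in the gas phase.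

The medium comes last among the settings. Does a continuum around the molecule move the barrier? Going from the gas phase to a conductor-like polarizable continuum model of acetonitrile at B3LYP-D3(BJ)/def2-SVP, in electronic energy, moves the barrier, counted from the reactant at its lowest located minimum, by 0.1 kcal/mol, which counts as about the same. Next, going from the gas phase to the SMD (solvation model based on density) continuum model of acetonitrile at B3LYP-D3(BJ)/def2-SVP, in electronic energy, moves the barrier, counted from the reactant at its lowest located minimum, by 0.9 kcal/mol, which counts as about the same. For the other solvent, going from the gas phase to a conductor-like polarizable continuum model of toluene at B3LYP-D3(BJ)/def2-SVP, in electronic energy, moves the barrier, counted from the reactant at its lowest located minimum, by 0.0 kcal/mol, which counts as about the same.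

Where does the step lead? It leads to `C=C/N=C\c1cccnc1`. The step has a reaction energy in electronic energy between the minima at the two ends of the path at ωB97M-V/def2-TZVP//B3LYP-D3(BJ)/def2-SVP in the gas phase that comes to -1.7 kcal/mol. The path shows a reaction energy in electronic energy between the minima at the two ends of the path at B3LYP-D3(BJ)/def2-SVP in the gas phase that comes to -7.2 kcal/mol.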